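`c1c[cH:3][n:8][n:2][cH:9]1.COB(OC)[C:5]#[CH:7]`

C9-C7 and C3-C5 have to be made, and C9-N2 and N8-C3 have to be broken, in the step drawn as `c1c[cH:3][n:8][n:2][cH:9]1.COB(OC)[C:5]#[CH:7]>>COB(OC)[c:5]1[cH:3]cc[cH:9][cH:7]1.[N:2]#[N:8]`. As drawn, from left to right, this step is a Diels-Alder reaction of a triazine or pyridazine with an alkyne in which dinitrogen leaves in the same kinetic step. From the saddle point the path followed at this level leads down to the aromatic ring and dinitrogen and passes the bicyclic adduct's geometry without stopping at a minimum. The left side holds pyridazine, a six-membered ring of four carbon atoms and two adjacent nitrogen atoms. The nitrogen atoms are N2 and N8; C9 is the ring carbon bonded to N2, C3 the ring carbon bonded to N8, and each of these carbons carries one hydrogen. The partner is an alkyne with C7-C5 as its triple bond: C7 carries one hydrogen, and C5 carries a boron atom that in turn bears two methoxy groups. The right side holds two molecules. One is dinitrogen, in which N2-N8 is a triple bond and neither N2 nor N8 has a carbon neighbour. The other is a benzene ring with the boron atom and its two methoxy groups as its one substituent. Its ring runs from C5 to C3, through the two unlabelled carbons of the former pyridazine to C9, on to C7 and back to C5. C3-C5 ties the boron-bearing carbon to the carbon that was bonded to N8, and C9-C7 ties the alkyne carbon with the hydrogen to the carbon that was bonded to N2. By reaction energy is meant the difference between the separate, relaxed molecules of the two sides; the geometries come from B3LYP-D3(BJ)/def2-SVP and stay the same at both levels; all energies are electronic energies in the gas phase. From B3LYP/def2-SVP to B3LYP-D3(BJ)/def2-SVP this step's reaction energy goes from -88.6 kcal/mol to -92.0 kcal/mol, a shift of -3.4 kcal/mol. In this class, with 156 steps counted, the median shift is -3.9 kcal/mol, with eight of ten between -5.6 kcal/mol and -2.8 kcal/mol; among those counted, this step lies inside that span. Given a further step of the class, take 3.9 kcal/mol off its reaction energy at B3LYP/def2-SVP to estimate the one at B3LYP-D3(BJ)/def2-SVP, with a margin of 1.7 kcal/mol, that span's farthest reach from its median; what the margin covers is the shift's spread among the counted steps, not the error of either level. This step by the rule: -88.6 kcal/mol less 3.9 kcal/mol comes to -92.5 kcal/mol, where B3LYP-D3(BJ)/def2-SVP gives -92.0 kcal/mol; the difference, 0.5 kcal/mol, is inside the margin.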